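All that the forecaster saw was the drawn reaction, the bonds marked as changing, the level, the medium and the question asked. Absent from that view were the quantities under discussion here: the height of the barrier, the lengths of the breaking bonds at the saddle point, and the position of that saddle point on the path. The present discussion keeps these two kinds of knowledge apart, and it begins with what can be read from the drawing.

The reaction as drawn is `C[n:8]1[n:3][n:9][c:2](-c2ccccc2-c2ccccc2Cl)[n:4]1>>C[N-:8][N+:4]#[C:2]c1ccccc1-c1ccccc1Cl.[N:3]#[N:9]`. As drawn, from left to right, this step is a loss of dinitrogen from a 2,5-disubstituted tetrazole to a nitrile imine.

The reactant holds a five-membered ring of four nitrogen atoms and one carbon atom. A methyl group stands on N8, and a biaryl group stands on C2, with a chlorine atom on its far ring. Going round the ring, N8 is bonded to N3, N3 to N9, N9 to C2, C2 to N4, and N4 back to N8. As drawn, two bonds break, C2-N9 and N8-N3. N3 and N9 leave as dinitrogen, while N8, N4 and C2 remain as an open chain that carries both substituents. On the product side, C2-N4 is drawn as a triple bond, and so is N3-N9.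

From these structures the forecaster built its case in stages. The forecaster reasoned that nothing new would form in the step, and that the step would have to climb out of an aromatic ring. It reasoned that this stabilization would have to be paid for, and that the dipole produced would be a high-energy species. The forecaster judged that the methyl group and the biaryl group would offer only slight help. It concluded that the chlorinated ring would be too remote to matter for the electronics. The forecaster inferred a figure for the barrier from these costs.

The geometry of the saddle point was argued from the same premises. The forecaster reasoned that the product side would lie well uphill, so the transition state should resemble the products. It expected both breaking bonds to be stretched far beyond a normal single bond, with the carbon-nitrogen bond the longer of the two. The forecaster argued that the nitrogen-nitrogen bond would be the weaker one, and that the stronger carbon-nitrogen bond would have to be pulled further before dinitrogen was released. The forecaster pictured the ring as essentially open at that point and concluded that the transition state would be late.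

The calculation can now be brought in. The level is PBE0-D3(BJ)/def2-TZVP//B3LYP-D3(BJ)/def2-SVP in the gas phase and the energies are given in electronic energy, unless something else is named; a barrier is counted from the reactant at its lowest located minimum.

How high is the climb out of the ring? The calculation gives a barrier of 48.4 kcal/mol in electronic energy above the reactant at its lowest located minimum at PBE0-D3(BJ)/def2-TZVP//B3LYP-D3(BJ)/def2-SVP in the gas phase. The blind forecast of 38.0 kcal/mol for the barrier in electronic energy above the reactant at its lowest located minimum at PBE0-D3(BJ)/def2-TZVP//B3LYP-D3(BJ)/def2-SVP in the gas phase was 10.4 kcal/mol too low.

The far end of the step comes with a reaction energy of 29.9 kcal/mol in electronic energy between the separate, relaxed molecules of the two sides at PBE0-D3(BJ)/def2-TZVP//B3LYP-D3(BJ)/def2-SVP in the gas phase. Between the two ends, the path has a single stage, and its saddle point has a single imaginary frequency of 414i cm-1.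

The geometry of that saddle point is the next matter. For the carbon-nitrogen bond of the ring, the path starts with C2-N9 measuring 1.36 Å at the reactant end of the path and arrives at C2-N9 measuring 1.81 Å at the transition state. The forecast of 2.08 Å for C2-N9 was 0.27 Å too long.

The nitrogen-nitrogen bond that breaks starts with N8-N3 measuring 1.33 Å at the reactant end of the path and arrives at N8-N3 measuring 2.14 Å at the transition state. The forecast of 1.98 Å for N8-N3 was 0.16 Å too short.

Lengths alone leave open how far the bonding itself has changed, and a further measure is needed for that. By bond order is meant the Wiberg bond order in the IAO basis, by charge the IAO charge, at B3LYP-D3(BJ)/def2-SVP.

The optimised saddle point shows a C2-N9 bond order of 0.52 at the transition state and an N8-N3 bond order of 0.34. Among the bonds that survive the step, it shows a C2-N4 bond order of 1.86 and an N3-N9 bond order of 2.50. Among the charges, the path opens with N8 with a charge of 0.15 e at the reactant end of the path and comes to N8 with a charge of -0.17 e at the transition state.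

The motion across the saddle point can be described as well: of the stretching of the two breaking bonds in the imaginary mode, C2-N9 makes up 78%, and of the stretching of the two breaking bonds in the imaginary mode, N8-N3 makes up 22%.

The progress of the two breaking bonds can then be stated directly. C2-N9 has made 62% of its change in bond order at the transition state, and N8-N3 has made 74% of its change in bond order. On average the two breaking bonds stand at 68% of their change in bond order, with a synchronicity of 0.91 at the transition state.

As for the position of the saddle point on the path, the blind forecast that the transition state would be late holds: this is a late transition state. On the same geometries the more reliable ωB97M-V/def2-TZVP gives this step a reaction energy of +25.4 kcal/mol.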